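In `C[C:6](=[O:1])[C-:4](C)[N+:2]#[C:9]C(F)(F)F>>C[c:6]1[o:1][c:9](C(F)(F)F)[n:2][c:4]1C`, a trifluoromethyl group sits on C9, a methyl group on C4, and another methyl group on C6, which also carries O1 as a carbonyl oxygen. The step drawn here, read from left to right, is a ring closure of a C-acyl nitrile ylide to an oxazole. The one bond drawn as new is C9-O1. The product is a five-membered ring. Before any number can be trusted, what has to be known? By bond order is meant the Wiberg bond order in the IAO basis, by charge the IAO charge, at B3LYP-D3(BJ)/def2-SVP. How far apart are O1 and C9 at the saddle point, and how far has their bond come? What has happened by then to C9-N2, drawn triple, and to C6-O1, drawn double? And what of N2-C4 and C4-C6, drawn single in the open chain?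

The optimised saddle point has C9-O1 measuring 2.41 Å at the transition state, and the finished ring has C9-O1 measuring 1.35 Å at the product end of the path. For the new bond the calculation finds a C9-O1 bond order of 0.19 at the transition state. In terms of progress, C9-O1 stands at 13% of its change in bond order. What of the two multiple bonds? The same structure has a C9-N2 bond order of 1.96 and a C6-O1 bond order of 1.73. The two chain bonds stand at an N2-C4 bond order of 1.49 and a C4-C6 bond order of 1.06. Where, then, does this point lie between the two ends? This is an early transition state.

Has charge moved onto either end of the new bond by then? O1 starts with a charge of -0.41 e on O1 at the reactant end of the path and reaches a charge of -0.39 e on O1 at the transition state. C9 starts with a charge of -0.06 e on C9 at the reactant end of the path and reaches a charge of 0.00 e on C9 at the transition state.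

That leaves the energies, and a sceptic wants their terms stated. Energies are given in electronic energy at ωB97M-V/def2-TZVP//B3LYP-D3(BJ)/def2-SVP in the gas phase and a barrier is counted from the minimum at the reactant end of the path, unless something else is named. How high is the climb? The calculation puts it as a barrier that comes to 2.8 kcal/mol above the minimum at the reactant end of the path, in electronic energy at ωB97M-V/def2-TZVP//B3LYP-D3(BJ)/def2-SVP in the gas phase. And where does the step end? The ring closes with a -51.4 kcal/mol reaction energy between the minima at the two ends of the path, in electronic energy at ωB97M-V/def2-TZVP//B3LYP-D3(BJ)/def2-SVP in the gas phase.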